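In the reaction `C([C@@H]1N([C@@H](C(=O)NC)c2ccccc2)CCn2c1[c:7](nc2CC)[Cl:5])Oc1cccc(c1)C(F)(F)F.C1CC[NH:6]C1>>n1[c:7](c2[C@H](COc3cccc(C(F)(F)F)c3)N(CCn2c1CC)[C@@H](C(NC)=O)c1ccccc1)[NH+:6]1CCCC1.[Cl-:5]`, chlorine Cl5 sits on C7, whose two ring neighbours are a nitrogen that bears no substituent and a carbon shared by both rings of the fused system. That system consists of a five-membered ring with two nitrogen atoms and an ethyl group, joined to a six-membered ring. On the six-membered ring, the carbon next to the shared carbon bears a methylene group linked through oxygen to a benzene ring with a trifluoromethyl group. The amine nitrogen beside that carbon bears a further carbon that holds a phenyl group and a methylamide group. The attacking atom is N6 of the pyrrolidine, which bears one hydrogen. In the product N6 bears that hydrogen, C7 and a positive formal charge, and Cl5 stands apart as chloride. Between the two sides C7-N6 forms and C7-Cl5 breaks. What happens here is an attack of a neutral amine at a heteroaryl carbon that bears chlorine.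

How high is the barrier of this step? How does its number differ between kinds of energy, and from which zero is it counted? For the answers, gas-phase electronic energy is meant, measured from the isolated molecules, except where stated. Behind both energies and geometries stands a neural network potential, OrbMol v2. The computation finds a barrier of 32.8 kcal/mol in electronic energy above the separated molecules. One initial conformer underlies the barrier.

Free energy comes next, with its low modes treated after Grimme. That treatment describes each vibration by a model between an oscillator and a free rotor, the closer to the rotor the softer the vibration. The barrier from the separated molecules rises by 13.8 kcal/mol when free energy (298 K, 1 atm, low modes after Grimme) is used instead of electronic energy. The free-energy figure is a barrier of 46.6 kcal/mol in free energy above the isolated molecules.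

From where is the barrier counted? Two partners allow two zeros: the molecules apart, and the pair that they form. The electronic barrier is 10.0 kcal/mol higher from the complex of the two partners than from the separated molecules. The saddle point then carries a barrier of 42.8 kcal/mol in electronic energy above the partners' complex. The free-energy counterpart is a barrier of 43.3 kcal/mol in free energy above the complex of the two partners.

The step has a reaction energy that comes to -17.8 kcal/mol in electronic energy from start to end of the path, where the products stay together as an ion pair (a count that starts at the reactant complex). The potential approximates ωB97M-V in def2-TZVPD. To match DFT on like steps, the energy of the saddle point was lowered by three tenths of a kcal/mol.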